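The forecaster's opening thought went to the ester group in this step: `COC(=O)[C:7](/[CH:1]=[CH:8]/COC[CH:4]=[CH2:9])=[CH2:2]>>COC(=O)[C:7]1=[CH:1][C@@H:8]2COC[C@H:4]2[CH2:9][CH2:2]1`.

As drawn, from left to right, this step is an intramolecular Diels-Alder reaction.

What can be read off the drawing? C8-C4 and C2-C9 are the two bonds that form. C1-C7 rises to a double bond, while C8-C1, C7-C2 and C4-C9 each drop to a single bond. The ester group stands on C7, and the chain from C8 to C4 runs through a methylene, the ether oxygen and a second methylene. The product holds a six-membered ring fused to a five-membered ring that contains the ether oxygen.

What should the climb cost? The forecaster reasoned that the ester group on C7 would draw electron density out of the diene. It reasoned that the bare terminal alkene would make a poor partner for a diene of that kind. The forecaster argued that the trans way of folding the chain would be the harder one. It reasoned that the five-membered ring would have to reach across the diene in a stretched fashion. The forecaster concluded that the step could not be very easy. The forecaster expected a barrier to suit such a poor match.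

What of the two forming bonds at the saddle point? The forecaster reasoned that the short tether at C8 would force C8-C4 to be the shorter of the two. It expected C2-C9 to trail at a greater length. The forecaster judged that the pull of the tether would outweigh any pull of the ester toward C2.

Where on the path should the saddle point lie? The forecaster pictured both partial bonds as stretched, with bonding already developing in each. The forecaster concluded that the transition state would be central.

Now the energies. Here the level is ωB97M-V/def2-TZVP//B3LYP-D3(BJ)/def2-SVP in the gas phase, energies are told in electronic energy and a barrier is measured from the minimum at the reactant end of the path, save where something else is named. Overall the step comes with a reaction energy that comes to -42.8 kcal/mol in electronic energy between the minima at the two ends of the path at ωB97M-V/def2-TZVP//B3LYP-D3(BJ)/def2-SVP in the gas phase. The calculation gives a barrier that comes to 20.1 kcal/mol in electronic energy above the minimum at the reactant end of the path at ωB97M-V/def2-TZVP//B3LYP-D3(BJ)/def2-SVP in the gas phase. The blind forecast of 28.0 kcal/mol for the barrier in electronic energy above the minimum at the reactant end of the path at ωB97M-V/def2-TZVP//B3LYP-D3(BJ)/def2-SVP in the gas phase lies 7.9 kcal/mol over the calculated value.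

How long is C8-C4 on the way? The optimised structures have C8-C4 measuring 1.53 Å at the product end of the path. Set beside that stands C8-C4 measuring 2.26 Å at the transition state. The forecast of 2.15 Å for C8-C4 is 0.11 Å shorter than the calculated value and counts as a hit.

And C2-C9? Its computed geometry has C2-C9 measuring 1.54 Å at the product end of the path, next to C2-C9 measuring 2.28 Å at the transition state. The forecast of 2.35 Å for C2-C9 is 0.07 Å longer than the calculated value and counts as a hit. Side by side, C8-C4 at the transition state, 2.26 Å, and C2-C9, 2.28 Å, are about the same.

What do the carbons at the ends of the new bonds carry? Bond orders are Wiberg bond orders in the IAO basis and charges are IAO charges, at B3LYP-D3(BJ)/def2-SVP. For the first new bond, the calculation places -0.14 e on C8 at the reactant end of the path and -0.12 e on C8 at the transition state. Its partner atom has -0.13 e on C4 at the reactant end of the path and -0.12 e on C4 at the transition state. The second new bond starts from -0.24 e on C2 at the reactant end of the path, with -0.23 e on C2 at the transition state. Its partner atom shows -0.30 e on C9 at the reactant end of the path and -0.29 e on C9 at the transition state.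

How far has the bonding come? The forming bonds show a bond order of 0.29 for C8-C4 and a bond order of 0.35 for C2-C9. The bonds of the diene and the alkene stand at a bond order of 1.29 for C1-C7, a bond order of 1.53 for C8-C1 and a bond order of 1.48 for C7-C2, and the list closes with a bond order of 1.55 for C4-C9. C8-C4 has made 29% of its change in bond order, and C2-C9 has made 35% of its change in bond order. The two forming bonds have made 32% of their change in bond order on average, and the two bonds have a synchronicity of 0.92 at the transition state. The path has a single stage. The blind forecast that the transition state would be central does not hold: this is an early transition state.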